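How far along its path does the saddle point of `C[S@@:1]([CH2:2][C:8](C(=O)C(F)(F)F)=[CH2:4])=[O:9]>>C[S:1][O:9][CH2:4][C:8](C(=O)C(F)(F)F)=[CH2:2]` lie, and where does that stand among steps of its own class?

Good question, so let us go through it slowly, starting with the two bonds the drawing changes: C4-O9 forms and C2-S1 breaks. The step drawn here, read from left to right, is a [2,3]-sigmatropic rearrangement of an allylic sulfoxide or selenoxide (the Mislow-Evans type).

Now read the two molecules one at a time, straight from their structures. The reactant, `[CH2:4]=[C:8]([CH2:2][S@:1](C)=[O:9])C(=O)C(F)(F)F`, is a sulfoxide. Its sulfur, S1, carries three partners: a methyl group, the oxygen O9 through a drawn double bond, and the methylene carbon C2. C2 is joined to C8, and C8 is joined by a double bond to the terminal methylene carbon C4. The three carbons thus form a chain in the order C2, C8, C4, with sulfur attached at the C2 end and nothing but two hydrogens on the C4 end. S1 is drawn with a defined configuration.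

The product, `[CH2:2]=[C:8]([CH2:4][O:9][S:1]C)C(=O)C(F)(F)F`, is an isomer of the reactant and a sulfenate ester. S1 carries the methyl group and O9, each through a single bond, and O9 is bonded to C4. C4 is now a methylene carbon with single bonds to O9 and C8, while C2 has become the terminal methylene carbon. The sulfur of the product bears no stereo mark.

Three more bonds change in the drawing, and you can find them by comparing the two sides atom by atom. C4-C8 drops to a single bond, C8-C2 rises to a double bond, and S1-O9 drops to a single bond.

Next, look at what the reacting atoms carry. C2 and C4 each bear two hydrogens and no other substituent. The central carbon C8 carries a ketone carbonyl group, and the carbon of that carbonyl carries a trifluoromethyl group. This acyl group stands on C8 on both sides of the arrow, and none of its bonds is drawn differently. The methyl group stays on S1 on both sides as well.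

The reacting atoms S1, C2, C8, C4 and O9 form a ring of five atoms at the saddle point.

A bond's progress is the share made of its change in Wiberg bond order from end to end of the path; the energies, electronic, in the gas phase, at B3LYP-D3(BJ)/def2-SVP, count from the minimum at the reactant end of the path.

This step's barrier is 11.0 kcal/mol and its reaction energy -6.5 kcal/mol.

At the saddle point C4-O9 measures 1.91 Å (bond order 0.47) and C2-S1 measures 2.27 Å (bond order 0.50).

44%: so far, on the mean, the two forming and breaking bonds have come at the saddle point; over 97 steps of the class, computed alike, the median is 45%, and the middle eight tenths run from 39% to 49%: this step lies inside that span.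

Halved at the median of their reaction energies, -10.3 kcal/mol, these steps show a median of 43% at the saddle points of the more downhill half and of 47% in the other half: in this class the bonds have come less far at the saddle points of the more downhill steps; this step is of the less downhill half.

Its class beside two others computed alike, in the order of their median reaction energies; each gives that median and the median of how far the bonds have come at the saddle points: a 1,3-dipolar cycloaddition of an azomethine ylide to an alkene, 263 steps: -43.1 kcal/mol, 26%; this step's class, 97 steps: -10.3 kcal/mol, 45%; a Chugaev elimination, 110 steps: +5.0 kcal/mol, 46%.

Within 6 points of the median of this step's class: there lie eight of ten or more of its steps, and so much a next step of the class has to allow for; less far the more downhill that next step is. The def2-SVP basis is too small for the bonds of oxidised sulfur. On the same geometries the more reliable ωB97M-V/def2-TZVP gives this step a barrier of 21.4 kcal/mol and a reaction energy of +4.4 kcal/mol. In electronic energy the step is therefore uphill, not downhill. At ωB97M-V/def2-TZVP the median reaction energy for this step's class would be about -1 kcal/mol in place of -10.3 kcal/mol. At ωB97M-V/def2-TZVP the median reaction energy for the 1,3-dipolar cycloaddition of an azomethine ylide to an alkene would be about -52 kcal/mol in place of -43.1 kcal/mol. By experiment, the equilibrium between an allylic sulfoxide and its sulfenate usually lies on the side of the sulfoxide.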